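`COC(=O)[CH:4](C(=O)OC)[CH2:6][O:3][C:9](C)=[O:8]`

Carbon C4 bears the hydrogen H4, two methyl ester groups and the methylene carbon C6. C6 bears the oxygen O3 of an acetate group, whose carbon C9 also carries the carbonyl oxygen O8. The step as drawn is `COC(=O)[CH:4](C(=O)OC)[CH2:6][O:3][C:9](C)=[O:8]>>COC(=O)[C:4](C(=O)OC)=[CH2:6].C[C:9](=[O:3])[OH:8]`. As drawn, from left to right, this step is an ester pyrolysis (syn elimination of an acid from a carboxylic or carbonic ester). H4-O8 forms, while H4-C4 and C6-O3 break. C4-C6 rises to a double bond, O3-C9 rises to a double bond, and C9-O8 drops to a single bond. At the transition state the reacting atoms form a ring of six atoms.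

The forecaster reasoned that both ester groups would stabilise C4 as negative charge built there. It judged that this would bring the barrier below that of a plain alkyl acetate. The forecaster thought that the acetate would be an ordinary leaving group. It argued that the unsubstituted carbon C6 would stop the barrier from dropping further. For the energy of reaction, the forecaster reasoned that exchanging the broken bonds for a carbon-carbon pi bond and an oxygen-hydrogen bond would cost energy. Conjugation of the alkene with both ester groups should recover some of that cost, though not all of it.

For the energies that follow, unless the sentence names something else, read every energy as electronic energy at ωB97M-V/def2-TZVP on geometries from B3LYP-D3(BJ)/def2-SVP in the gas phase and every barrier as measured from the reactant at its lowest located minimum. The calculation gives a barrier that comes to 36.1 kcal/mol above the reactant at its lowest located minimum, in electronic energy at ωB97M-V/def2-TZVP//B3LYP-D3(BJ)/def2-SVP in the gas phase. The blind forecast of 40.0 kcal/mol for the barrier in electronic energy above the reactant at its lowest located minimum at ωB97M-V/def2-TZVP//B3LYP-D3(BJ)/def2-SVP in the gas phase lies 3.9 kcal/mol over the calculated value.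

A second zero lies on the path itself, and from it the same saddle point yields a barrier that comes to 36.2 kcal/mol above the minimum at the reactant end of the path, in electronic energy at ωB97M-V/def2-TZVP//B3LYP-D3(BJ)/def2-SVP in the gas phase.

The structures can also be kept while the method changes: keeping the structures of the saddle point and of the minima on both sides as B3LYP-D3(BJ)/def2-SVP gave them, the barrier in electronic energy above the reactant at its lowest located minimum in the gas phase is 33.1 kcal/mol at B3LYP-D3(BJ)/def2-SVP, 32.7 kcal/mol at B3LYP-D3(BJ)/def2-TZVP, 37.2 kcal/mol at M06-2X/6-311+G(d,p), 35.8 kcal/mol at ωB97X-D/def2-SVP and 36.1 kcal/mol at ωB97M-V/def2-TZVP. With the functional kept and the basis set changed, going from B3LYP-D3(BJ)/def2-SVP to B3LYP-D3(BJ)/def2-TZVP//B3LYP-D3(BJ)/def2-SVP, in electronic energy in the gas phase, moves the barrier, counted from the reactant at its lowest located minimum, by 0.4 kcal/mol: the two values count as about the same. With the basis set kept and the functional changed, going from B3LYP-D3(BJ)/def2-SVP to ωB97X-D/def2-SVP//B3LYP-D3(BJ)/def2-SVP, in electronic energy in the gas phase, raises the barrier, counted from the reactant at its lowest located minimum, by 2.7 kcal/mol. Changing both at once, going from B3LYP-D3(BJ)/def2-SVP to M06-2X/6-311+G(d,p)//B3LYP-D3(BJ)/def2-SVP, in electronic energy in the gas phase, raises the barrier, counted from the reactant at its lowest located minimum, by 4.1 kcal/mol.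

Continuum solvent comes last. The barrier, counted from the reactant at its lowest located minimum, falls by 2.7 kcal/mol on the way from the gas phase into a conductor-like polarizable continuum model of acetonitrile, at B3LYP-D3(BJ)/def2-SVP, in electronic energy. Under the second model of that solvent, the barrier, counted from the reactant at its lowest located minimum, falls by 1.4 kcal/mol on the way from the gas phase into the SMD (solvation model based on density) continuum model of acetonitrile, at B3LYP-D3(BJ)/def2-SVP, in electronic energy. Turning to the other solvent, the barrier, counted from the reactant at its lowest located minimum, falls by 1.5 kcal/mol on the way from the gas phase into a conductor-like polarizable continuum model of toluene, at B3LYP-D3(BJ)/def2-SVP, in electronic energy. Under its second model, the barrier, counted from the reactant at its lowest located minimum, moves by 0.7 kcal/mol on the way from the gas phase into the SMD (solvation model based on density) continuum model of toluene, at B3LYP-D3(BJ)/def2-SVP, in electronic energy: the two values count as about the same.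

The path ends with a reaction energy of 10.2 kcal/mol between the minima at the two ends of the path, in electronic energy at ωB97M-V/def2-TZVP//B3LYP-D3(BJ)/def2-SVP in the gas phase. The same two minima show a reaction energy of 7.7 kcal/mol between the minima at the two ends of the path, in electronic energy at B3LYP-D3(BJ)/def2-SVP in the gas phase. The separated products give a reaction energy of 16.8 kcal/mol between the separate, relaxed molecules of the two sides, in electronic energy at ωB97M-V/def2-TZVP//B3LYP-D3(BJ)/def2-SVP in the gas phase. The blind forecast of 9.0 kcal/mol for the reaction energy in electronic energy between the separate, relaxed molecules of the two sides at ωB97M-V/def2-TZVP//B3LYP-D3(BJ)/def2-SVP in the gas phase lies 7.8 kcal/mol under the calculated value.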